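`[CH2:8]=[O+:6][O-:5].c1coc([CH:7]=[CH2:2])c1>>c1coc([C@H:7]2[O:5][O:6][CH2:8][CH2:2]2)c1`

`[CH2:8]=[O+:6][O-:5].N#Cc1ccc([CH:7]=[CH2:2])cc1>>N#Cc1ccc([C@H:7]2[O:5][O:6][CH2:8][CH2:2]2)cc1`

Taken from left to right as drawn, each of the two reactions is a 1,3-dipolar cycloaddition of a carbonyl oxide to an alkene.

Same in both members: the left-hand side pairs the carbonyl oxide with an alkene. In the carbonyl oxide, C8 is a methylene end double-bonded to O6, and O5 is attached to O6, with a formal plus on O6 and a formal minus on O5. In the alkene, the double bond runs between C7 and C2, and C2 is the methylene end. The right-hand side is one neutral molecule with a five-membered ring, running C7, O5, O6, C8, C2 and back to C7, so two of its ring atoms are neighbouring oxygens.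

Bond changes, told once for both: C8-C2 forms and O5-C7 forms. C8-O6 drops to a single bond, and C2-C7 drops to a single bond. The two formal charges are gone as well.

The one thing that changes between the members is the group on C7. In the 2-furyl member it is a furan ring, attached through the carbon next to its ring oxygen. In the 4-cyanophenyl member it is a benzene ring, with the cyano group on the ring carbon opposite the one attached to C7. On the left, that group sits on the alkene carbon C7. On the right, it sits on the ring carbon C7, now bonded to O5. Either way it stands directly on an atom whose bonds change, and the cyano group lies further off.

Both reaction energies are defined alike: the difference between the separate, relaxed molecules of the two sides, with the left-hand side subtracted; which member has the lower, that is the more negative, reaction energy is said only for differences above 1.0 kcal/mol; reactants and products keep their gas-phase structures, and the solvent model is applied to these in a single-point calculation; what is compared throughout is the electronic reaction energy at B3LYP-D3(BJ)/def2-SVP.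

In the gas phase the 2-furyl member shows a reaction energy of -62.8 kcal/mol, the 4-cyanophenyl member one of -65.8 kcal/mol: the 4-cyanophenyl member is lower in reaction energy by 3.0 kcal/mol.

The 2-furyl member's reaction energy in a conductor-like polarizable continuum model of toluene amounts to -60.6 kcal/mol, the 4-cyanophenyl member's to -63.4 kcal/mol, so that the 4-cyanophenyl member lies 2.8 kcal/mol lower.

On paper, the 4-cyanophenyl member's reaction forwards and the 2-furyl member's backwards add up to an exchange, whose energy is the 4-cyanophenyl member's reaction energy less the 2-furyl member's.

The 2-furyl member's reaction energy shifts by +2.2 kcal/mol between the gas phase and the conductor-like model of toluene; the 4-cyanophenyl member's shifts by +2.4 kcal/mol: the difference goes from -3.0 kcal/mol to -2.8 kcal/mol, a change of 0.2 kcal/mol.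

In this class, where 196 pairs of 175 reactions are counted, 0.3 kcal/mol is the median size of a difference's change, 2.3 kcal/mol that of a reaction energy's shift; in eight pairs out of ten the change is 0.6 kcal/mol or less; ranking is possible in the gas phase for 136 pairs: in the conductor-like model of toluene the ranking comes out the same in 130, opposite in none, too close to call in 6; the pairs counted for the class include this pair.

Given a further pair from this class, the difference in the gas phase is kept as the estimate in the conductor-like model of toluene, with 0.6 kcal/mol either way covering eight cases out of ten; the lower member stays the lower in 130 of 136 pairs that can be ranked; a difference changes by 0.3 kcal/mol in the median, a reaction energy on its own shifts by 2.3 kcal/mol: at least twice as much; agreement between the two settings is counted; the accuracy of the continuum model is a separate matter.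

Carried over unchanged, this pair's difference would be off by 0.2 kcal/mol, within the 0.6 kcal/mol allowed; in the gas phase as in the conductor-like model of toluene, the lower reaction energy belongs to the 4-cyanophenyl member.

How often such an estimate holds was counted on some computed cases of the class; for further cases it may hold less often.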